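Start with what the drawing of `CCC(=O)[C:8]([S:7][CH2:5][CH:9]=[CH2:3])=[CH2:1]` can vouch for. Sulfur S7 is bonded to two carbons: C5, the start of an allyl chain, and C8, a vinyl carbon that ends in the methylene C1. C8 also carries the propanoyl group. The allyl chain runs from C5 through C9 to its methylene end C3. Hydrogen is all that C1, C3, C5 and C9 carry besides their chain partners.

What must happen to these atoms? The reaction as drawn is `CCC(=O)[C:8]([S:7][CH2:5][CH:9]=[CH2:3])=[CH2:1]>>CCC(=O)[C:8](=[S:7])[CH2:1][CH2:3][CH:9]=[CH2:5]`. C1-C3 forms and S7-C5 breaks. C8-S7 rises to a double bond and C5-C9 rises to a double bond, while C1-C8 drops to a single bond and C9-C3 drops to a single bond. The reacting atoms are C1, C8, S7, C5, C9 and C3, a ring of six.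

Where, then, is the fork? The bonds give none, for both paths make and break the same ones. The paths go by the names chair and boat: at the saddle point the six atoms lie roughly as in the chair form of cyclohexane on one, and roughly as in the boat form on the other.

The forecaster reasoned that the chair would keep the two allyl-like fragments staggered. It thought that the boat would bring C8 and C9 face to face. It argued that the long carbon-sulfur bonds would shrink the gap between the shapes without erasing it. It judged that the propanoyl group would affect both shapes alike. The forecaster expected that the chair would have the lower barrier. The forecaster guessed a definite size for the gap.

Energies are given in electronic energy at ωB97M-V/def2-TZVP//B3LYP-D3(BJ)/def2-SVP in the gas phase, unless something else is named, and a barrier is counted from the reactant at its lowest located minimum. On the ordering of the two saddle points, the blind forecast that the chair path would have the lower barrier holds: the barrier in electronic energy above the reactant at its lowest located minimum at ωB97M-V/def2-TZVP//B3LYP-D3(BJ)/def2-SVP in the gas phase on the chair path, 22.9 kcal/mol, is lower than that on the boat path, 30.2 kcal/mol. The blind forecast of 4.0 kcal/mol for the gap by which the chair path would lie below the other, both barriers taken in electronic energy above the reactant at its lowest located minimum at ωB97M-V/def2-TZVP//B3LYP-D3(BJ)/def2-SVP in the gas phase, came out 3.3 kcal/mol too small.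

Two heights still tell us nothing about the saddle points themselves. What has to be known next is how far apart the reacting atoms stand. The calculation has C1-C3 at 2.06 Å and S7-C5 at 2.26 Å at the chair transition state. Its rival has C1-C3 at 2.18 Å and S7-C5 at 2.40 Å at the boat transition state.

A distance alone is a proxy. How much of each bond's change has taken place? Here the bond orders are of Wiberg's kind, in the IAO basis, at B3LYP-D3(BJ)/def2-SVP. For the bond that forms, the share of its change in bond order that C1-C3 has made at the boat transition state, 41%, is smaller than that at the chair transition state, 48%. For the bond that breaks, the share of its change in bond order that S7-C5 has made at the chair transition state, 46%, is smaller than that at the boat transition state, 57%.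

Are the saddle points placed differently along the path? The transition state is central in both paths. Could the gap be inherited from the end points? The reaction energy in electronic energy between the separate, relaxed molecules of the two sides at ωB97M-V/def2-TZVP//B3LYP-D3(BJ)/def2-SVP in the gas phase on the boat path, -2.2 kcal/mol, and that on the chair path, -2.2 kcal/mol, are about the same.

What remains to pin down is the separation itself. The chair path is favoured over the boat path, of the paths computed: the barrier in electronic energy above the reactant at its lowest located minimum at ωB97M-V/def2-TZVP//B3LYP-D3(BJ)/def2-SVP in the gas phase of the chair path lies 7.3 kcal/mol below that of the boat path.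

Does the ordering hang on the method? A second set of energies speaks to that: the barrier in electronic energy above the reactant at its lowest located minimum at B3LYP-D3(BJ)/def2-SVP in the gas phase on the chair path, 17.0 kcal/mol, is lower than that on the boat path, 22.3 kcal/mol.

Does the C1-C3 distance at the transition state go along with the barrier in this pair? In this pair the lower barrier in electronic energy above the reactant at its lowest located minimum at ωB97M-V/def2-TZVP//B3LYP-D3(BJ)/def2-SVP in the gas phase goes with the shorter C1-C3 distance at the transition state.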